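The 1,3-dioxolan-2-yl member: `C[CH2:7][OH:9].C1COC(C[CH:8]=[O:3])O1>>C[CH:7]=[O:9].C1COC(C[CH2:8][OH:3])O1`. The oxazol-2-yl member: `C[CH2:7][OH:9].c1coc(C[CH:8]=[O:3])n1>>C[CH:7]=[O:9].c1coc(C[CH2:8][OH:3])n1`.

Taken from left to right as drawn, the one reaction is an uncatalysed transfer of two hydrogens from an alcohol to a carbonyl group and so is the other.

The single change between the two structures is the ring on the chain: the 1,3-dioxolan-2-yl member has a saturated five-membered ring holding two oxygens, bonded through the carbon between them; the oxazol-2-yl member has a five-membered ring holding one oxygen and one nitrogen, with two double bonds, bonded through the carbon between its oxygen and nitrogen. Left-hand side, in both: ethanol and an aldehyde. Ethanol's C7 carries H7 and its O9 carries H9; the aldehyde's carbonyl carbon is C8, its oxygen O3. Right-hand side, in both: acetaldehyde and a primary alcohol. Two bonds form, H7-C8 and H9-O3, and two break, H7-C7 and O9-H9. C7-O9 rises to a double bond and C8-O3 drops to a single bond. The changed ring stands off the reacting atoms: on the left-hand side its bonding carbon is attached to a methylene carbon, which is attached to C8, and the right-hand side has the same link.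

The level B3LYP-D3(BJ)/def2-SVP and the gas phase are common to the four reaction energies; either member's reaction energy is a difference between the separate, relaxed molecules of the two sides: right-hand side less left-hand side; the structures of reactants and products were optimised once, at B3LYP-D3(BJ)/def2-SVP, and their harmonic frequencies come from that level too; which member has the lower, that is the more negative, reaction energy is said only for differences above 1.0 kcal/mol; the conditions behind a free energy are an ideal gas at 1 atm for each molecule, and 298.15 K.

Taken in electronic energy, the reaction energy is -4.6 kcal/mol in the 1,3-dioxolan-2-yl member's case and -6.8 kcal/mol in the oxazol-2-yl member's, so that the oxazol-2-yl member lies 2.2 kcal/mol lower.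

In free energy the 1,3-dioxolan-2-yl member shows a reaction energy of -3.8 kcal/mol, the oxazol-2-yl member one of -6.0 kcal/mol, so that the oxazol-2-yl member lies 2.2 kcal/mol lower.

Run the oxazol-2-yl member's reaction forwards and the 1,3-dioxolan-2-yl member's backwards, on paper: the energy of that exchange is the oxazol-2-yl member's reaction energy less the 1,3-dioxolan-2-yl member's.

The 1,3-dioxolan-2-yl member's reaction energy shifts by +0.8 kcal/mol between electronic energy and free energy; the oxazol-2-yl member's shifts by +0.8 kcal/mol: the difference stays at -2.2 kcal/mol, the same to the tenth.

For this class the count runs over 242 pairs, which draw on 215 reactions: a reaction energy shifts by 0.9 kcal/mol in the median, a difference by 0.4 kcal/mol (sizes only); eight in ten differences change by 0.9 kcal/mol at most; for the 153 pairs that can be ranked in electronic energy, the ranking in free energy is the same in 142, reversed in none and too close to call in 11; that count includes this pair.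

For a pair of the class that was not counted, the difference in electronic energy is kept as the estimate in free energy, with 0.9 kcal/mol either way covering eight cases out of ten; in 142 of the 153 ranked pairs the lower member stays the same; one reaction energy alone shifts by 0.9 kcal/mol in the median, at least double the 0.4 kcal/mol of a difference; whether the harmonic treatment is right in itself, these counts do not say.

The rule holds exactly here: the difference is the same to the tenth at both settings; and the oxazol-2-yl member keeps the lower reaction energy from electronic energy to free energy.

How often such an estimate holds was counted on some computed cases of the class; for further cases it may hold less often.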